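Notes to self on this cycloaddition, starting from the drawn structures. The diene `Cl[C:5]1=[CH:4][CH:7]=[CH:2]C1` is a five-membered carbon ring with two double bonds. The chlorine sits directly on C5, one end of the diene unit. The other end, C2, carries only a hydrogen. Both C5 and C2 are also joined to the ring's one saturated methylene carbon. The inner diene carbons are C4 and C7. The alkene `N#C[CH:8]=[CH2:3]` has the cyano group on C8, while C3 is a plain methylene end.

The product is `N#C[C@H:8]1[C@H:2]2C[C@:5](Cl)([CH:4]=[CH:7]2)[CH2:3]1`. Reading it against the reactants, two new bonds appear: C5-C3 forms and C2-C8 forms. That puts the methylene end C3 on the chlorine-bearing carbon, and the cyano-bearing C8 on the unsubstituted diene end. Within the diene, C5-C4 drops to a single bond and C7-C2 drops to a single bond. Between the inner carbons, C4-C7 rises to a double bond. In the alkene, C3-C8 drops to a single bond. At the saddle point the reacting atoms form a ring of six atoms, and the approach is exo.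

Bookkeeping on the energies: the level is B3LYP-D3(BJ)/def2-SVP in the gas phase and the energies are given in electronic energy, unless something else is named; a barrier is counted from the separated molecules. The saddle point and the minima on both sides were optimised there, and every other level is a single point on those geometries.

What I want to keep for later: how does the barrier of this one step differ when the level is exchanged? How does the reaction energy differ?

Shifts come before absolute values, taken level by level by name. For the level whose name stands closest to that of the geometry's own, in electronic energy in the gas phase, the change from B3LYP-D3(BJ)/def2-SVP to B3LYP/def2-SVP//B3LYP-D3(BJ)/def2-SVP raises the barrier, counted from the separated molecules, by 9.3 kcal/mol. Next come three levels that share the opening part of their names, one basis set after another. For the opening member of this group, in electronic energy in the gas phase, the change from B3LYP-D3(BJ)/def2-SVP to M06-2X/6-31G(d)//B3LYP-D3(BJ)/def2-SVP raises the barrier, counted from the separated molecules, by 1.5 kcal/mol. For the second member, in electronic energy in the gas phase, the change from B3LYP-D3(BJ)/def2-SVP to M06-2X/6-311+G(d,p)//B3LYP-D3(BJ)/def2-SVP raises the barrier, counted from the separated molecules, by 2.4 kcal/mol. For the third member, in electronic energy in the gas phase, the change from B3LYP-D3(BJ)/def2-SVP to M06-2X/def2-TZVP//B3LYP-D3(BJ)/def2-SVP raises the barrier, counted from the separated molecules, by 4.8 kcal/mol. For the remaining level, in electronic energy in the gas phase, the change from B3LYP-D3(BJ)/def2-SVP to ωB97X-D/def2-SVP//B3LYP-D3(BJ)/def2-SVP raises the barrier, counted from the separated molecules, by 4.1 kcal/mol.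

Finally the barriers themselves, for quick look-up: on the geometries optimised at B3LYP-D3(BJ)/def2-SVP, the saddle point's and those of the minima on both sides, the barrier in electronic energy above the separated molecules in the gas phase comes to 9.2 kcal/mol at B3LYP-D3(BJ)/def2-SVP, 18.5 kcal/mol at B3LYP/def2-SVP, 11.6 kcal/mol at M06-2X/6-311+G(d,p), 10.8 kcal/mol at M06-2X/6-31G(d), 14.0 kcal/mol at M06-2X/def2-TZVP and 13.4 kcal/mol at ωB97X-D/def2-SVP.

Reaction energies, level by level as above. The geometry's own level has a -28.8 kcal/mol reaction energy in electronic energy between the separate, relaxed molecules of the two sides at B3LYP-D3(BJ)/def2-SVP in the gas phase. Its neighbour by name comes with a -20.5 kcal/mol reaction energy in electronic energy between the separate, relaxed molecules of the two sides at B3LYP/def2-SVP//B3LYP-D3(BJ)/def2-SVP in the gas phase. The group of three opens with a -35.4 kcal/mol reaction energy in electronic energy between the separate, relaxed molecules of the two sides at M06-2X/6-31G(d)//B3LYP-D3(BJ)/def2-SVP in the gas phase. Then there is a -32.7 kcal/mol reaction energy in electronic energy between the separate, relaxed molecules of the two sides at M06-2X/6-311+G(d,p)//B3LYP-D3(BJ)/def2-SVP in the gas phase. The third member shows a -29.4 kcal/mol reaction energy in electronic energy between the separate, relaxed molecules of the two sides at M06-2X/def2-TZVP//B3LYP-D3(BJ)/def2-SVP in the gas phase. The remaining level yields a -35.4 kcal/mol reaction energy in electronic energy between the separate, relaxed molecules of the two sides at ωB97X-D/def2-SVP//B3LYP-D3(BJ)/def2-SVP in the gas phase.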